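`COC(=O)C[N+:7](=[CH2:1])[O-:4].COC[N:5]=[CH2:2]`

Two bonds have to be made, C1-N5 and O4-C2, in `COC(=O)C[N+:7](=[CH2:1])[O-:4].COC[N:5]=[CH2:2]>>COC[N:5]1[CH2:1][N:7](CC(=O)OC)[O:4][CH2:2]1`. On the way, C1-N7 and N5-C2 each drop to a single bond. The atoms C1, N7 and O4 come from `C=[N+]([O-])CC(=O)OC`, N5 and C2 from the partner imine `C=NCOC`, and the ring that closes in `COCN1CON(CC(=O)OC)C1` holds five atoms.

Now one group is exchanged. The methoxymethyl group on N5 gives way to a cyclopropyl group, which turns the partner imine into `[CH2:2]=[N:5]C1CC1`, while `[CH2:1]=[N+:7]([O-:4])CC(=O)OC` stays as it is. The varied group stands directly on a reacting atom: N5 is the nitrogen that receives C1 in the new bond C1-N5. What does this exchange do to the barrier, to the transition state, and to the energy at which the step ends?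

The barrier comes up for inspection at once. Here the level is ωB97M-V/def2-TZVP//B3LYP-D3(BJ)/def2-SVP in the gas phase, energies are told in electronic energy and a barrier is measured from the separated molecules, save where something else is named. For the barrier, from the methoxymethyl member to the cyclopropyl member the barrier in electronic energy above the separated molecules at ωB97M-V/def2-TZVP//B3LYP-D3(BJ)/def2-SVP in the gas phase goes up by 3.0 kcal/mol, from 5.1 kcal/mol to 8.1 kcal/mol.

Next come the transition states themselves. Each member passes through an endo transition state, with the reacting atoms in a ring of five atoms. By bond order is meant the Wiberg bond order in the IAO basis, by charge the IAO charge, at B3LYP-D3(BJ)/def2-SVP. The bond to look at next is C1-N5, then O4-C2. How far has each of the two come in each member, and how evenly do they change? The charges on C1, O4 and C2 belong to the same question. In the calculation, the two members are about the same in the mean share of their change in bond order that the two forming bonds have made, the charge on C1, the charge on O4, the charge on C2 and the synchronicity, all at the transition state. Turning to the atom that carries the exchanged group, the charge on N5 at the transition state of the cyclopropyl member, -0.26 e, is more positive than that at the transition state of the methoxymethyl member, -0.30 e.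

How does the step end, once `COCN1CON(CC(=O)OC)C1` and its counterpart `COC(=O)CN1CN(C2CC2)CO1` have relaxed? The reaction energy in electronic energy between the separate, relaxed molecules of the two sides at ωB97M-V/def2-TZVP//B3LYP-D3(BJ)/def2-SVP in the gas phase for the methoxymethyl member, -32.0 kcal/mol, is lower than that for the cyclopropyl member, -28.8 kcal/mol.

A second view of the barriers comes from the level of the geometries themselves, and the reader may set it beside the barriers given above: the barrier in electronic energy above the separated molecules at B3LYP-D3(BJ)/def2-SVP in the gas phase for the cyclopropyl member, 4.2 kcal/mol, is higher than that for the methoxymethyl member, 0.9 kcal/mol.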